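`CC(=O)[CH:5]=[N+:8]=[N-:4].CS(=O)(=O)[C:9]#[N:2]>>CC(=O)[C@H:5]1[N:8]=[N:4][N:2]=[C:9]1S(C)(=O)=O`

`[CH2:5]=[N+:8]=[N-:4].CS(=O)(=O)[C:9]#[N:2]>>CS(=O)(=O)[C:9]1=[N:2][N:4]=[N:8][CH2:5]1`

The two reactions drawn here belong to one class: read from left to right, each is a 1,3-dipolar cycloaddition of a diazo compound to a cyano group.

In both reactions the partner is the same molecule, methanesulfonyl cyanide: a cyano group, C9 triple-bonded to N2, with C9 carrying a methylsulfonyl group through its sulfur. The diazo unit is also common to the two, a chain C5, N8, N4 in which N8 bears the formal positive charge and N4 the formal negative one. Two bonds form in each reaction: C5-C9 joins the diazo carbon to the cyano carbon, and N4-N2 joins the end nitrogen of the chain to the cyano nitrogen. No bond breaks outright. C5-N8 drops to a single bond, and C9-N2, a triple bond in the cyano group, drops to a double bond. The one change lies on C5, an atom that gains a bond: in the acetyl member C5 carries one hydrogen and an acetyl group, bound through its carbonyl carbon, and in the hydrogen member C5 carries two hydrogens. The reactants at this end are diazoacetone and diazomethane, in that order. Each product is a ring of five atoms, C5, N8, N4, N2 and C9, with the methylsulfonyl group on C9. In the acetyl member's product C5 is a stereocentre bearing one hydrogen and the acetyl group; in the hydrogen member's it is a ring methylene.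

The zero of both barriers is the separated molecules; two barriers that lie 1.0 kcal/mol or less apart count as too close to call; the geometries come from B3LYP-D3(BJ)/def2-SVP for both levels; electronic energy and the gas phase apply to every barrier here.

The acetyl member's barrier stands at 12.9 kcal/mol and the hydrogen member's at 4.6 kcal/mol at M06-2X/def2-TZVP; the hydrogen member's is the lower by 8.3 kcal/mol.

The barriers at ωB97M-V/def2-TZVP are 12.0 kcal/mol for the acetyl member and 4.9 kcal/mol for the hydrogen member; the gap is 7.1 kcal/mol, and the lower barrier is the hydrogen member's.

From M06-2X/def2-TZVP to ωB97M-V/def2-TZVP the acetyl member's barrier moves by -0.9 kcal/mol and the hydrogen member's by +0.3 kcal/mol: the gap (the hydrogen member's barrier less the acetyl member's) goes from -8.3 kcal/mol to -7.1 kcal/mol and so moves by 1.2 kcal/mol.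

With 47 pairs of 39 reactions of this class counted, a barrier's move has a median size of 1.3 kcal/mol, a gap's move one of 0.4 kcal/mol, and eight of ten gaps move by no more than 1.2 kcal/mol; among the 37 pairs with a called gap at M06-2X/def2-TZVP the order is the same at ωB97M-V/def2-TZVP for 35, the other way round for none and too close to call for 2; this pair is among those counted.

Should a further pair of this class come up, the gap at ωB97M-V/def2-TZVP is estimated as the gap at M06-2X/def2-TZVP, plus or minus 1.2 kcal/mol in eight cases of ten; the barriers themselves move at least twice as far: 1.3 kcal/mol in the median against 0.4 kcal/mol; none of these numbers says how accurate either level is.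

Worked on this pair: a move of 1.2 kcal/mol, within the allowance of 1.2 kcal/mol; and the order stands: the lower barrier is the hydrogen member's at M06-2X/def2-TZVP and at ωB97M-V/def2-TZVP.

How often such an estimate holds was counted on some computed cases of the class; for further cases it may hold less often.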